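In `COc1cccc([CH2:7][CH2:2][S@@:5](C)=[O:9])c1>>COc1cccc([CH:7]=[CH2:2])c1.C[S:5][OH:9]`, the bonds to be made and broken are these: H7-O9 forms, while H7-C7 and C2-S5 break.

The step drawn here, read from left to right, is a sulfoxide syn elimination.

What is the molecule on the left? It is `COc1cccc([CH2:7][CH2:2][S@@:5](C)=[O:9])c1`, a methyl sulfoxide. A chain of two carbons, C2 and C7, joins the sulfur S5 to a benzene ring, and the ring has a methoxy group meta to that chain.

What sits at the reacting atoms? C2 is a methylene carbon bonded to S5. C7 is a benzylic carbon that carries H7. O9 is the sulfoxide oxygen, drawn with a double bond to S5.

What stands on the right? One product is `C=Cc1cccc(OC)c1`, a styrene with its methoxy group meta to the vinyl group. The other is `CSO`, methanesulfenic acid, with a single bond between sulfur and oxygen.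

What becomes of the carbon chain and the sulfur? C7-C2 rises to a double bond, and this bond is the vinyl group of the styrene. S5 is a stereocentre as drawn in the sulfoxide and is none in the sulfenic acid.

Everything here is at B3LYP-D3(BJ)/def2-SVP in the gas phase, the geometries and harmonic frequencies too; in this class one molecule becomes two; both reaction energies are differences between the separate, relaxed molecules of the two sides, product side less reactant side; 298.15 K, every species an ideal gas at 1 atm. A correction of -15.7 kcal/mol leads from this step's reaction energy of 12.1 kcal/mol in electronic energy to -3.6 kcal/mol in free energy. -13.6 kcal/mol is the entropy term by itself: splitting one molecule into two trades vibration for translation and rotation; the remaining -2.1 kcal/mol of the correction comes from zero-point energy and thermal enthalpy.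

Whatever the class, over 8,144 computed steps in which one molecule becomes two, the largest with 24 non-hydrogen atoms, the median correction is -15.1 kcal/mol, four in five from -17.1 kcal/mol to -13.3 kcal/mol; where no class is known, take 15.1 kcal/mol off the electronic reaction energy and keep a margin of 2.0 kcal/mol. That margin comes from the steps counted, most of which lose a small molecule, and does not hold for every class: many steps that split a molecule take off about 18 kcal/mol. In this one class 93 steps are counted: median correction -15.5 kcal/mol, four fifths of them between -17.1 kcal/mol and -14.4 kcal/mol; this step's own correction lies inside that range. The reaction energy in free energy of a further step of this class is estimated by its electronic reaction energy less 15.5 kcal/mol, the margin being 1.6 kcal/mol, that range's farthest reach from its median; what the margin covers is the correction's spread, not the error of a reaction energy.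

On this step, by the count of molecules alone, 12.1 kcal/mol less 15.1 kcal/mol gives -3.0 kcal/mol, 0.6 kcal/mol from the computed -3.6 kcal/mol: inside the count's margin of 2.0 kcal/mol. The class's rule on this step: 12.1 kcal/mol less 15.5 kcal/mol gives -3.4 kcal/mol, 0.2 kcal/mol from the computed -3.6 kcal/mol, inside the class's margin of 1.6 kcal/mol; on this step the class's rule is the closer of the two. A basis as small as def2-SVP describes oxidised sulfur poorly. This step's electronic reaction energy is better taken from ωB97M-V/def2-TZVP, which on the same geometries gives +19.1 kcal/mol. In free energy that makes +3.4 kcal/mol, which is uphill, not downhill.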